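The forecaster could see the structures, the bonds that change, the level and the medium. It could see no number of the calculation. I start where it started, with the drawing. The reactant is `FC(F)(F)O[c:4]1c[c:5]([O:3][CH2:8][CH:2]=[CH2:9])[cH:6][cH:1][cH:7]1`. The product is `FC(F)(F)O[C:4]1=C[C:5](=[O:3])[C@H:6]([CH2:9][CH:2]=[CH2:8])[CH:1]=[CH:7]1`.

O3 links ring carbon C5 to an allyl chain. I walk along that chain: C8 carries O3, C2 is the middle carbon, C9 is the terminal methylene. C2 and C9 share the double bond. C6 is a ring carbon next to C5. The trifluoromethoxy group stands on C4, and one ring carbon separates C4 from C5. In the product, C6 carries the chain through C9, and C8 has become the terminal methylene. O3 is now a carbonyl oxygen on C5.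

I commit to the bond list. O3-C8 breaks. C6-C9 forms. C5-O3 rises to a double bond. C8-C2 rises to a double bond, and C2-C9 drops to a single bond. In the carbon ring, C6-C5, C6-C1 and C7-C4 each drop to a single bond, and C1-C7 rises to a double bond. At the transition state, O3, C5, C6, C9, C2 and C8 form a ring of six atoms, and the shape is a chair.

The step drawn here, read from left to right, is a Claisen-type [3,3]-sigmatropic rearrangement of an allyl vinyl or allyl aryl ether, sulfide or amine.

Now I follow the forecaster. The forecaster reasoned that the carbon ring would pay a price as the bond to C6 developed. It expected that price to push the barrier up. The forecaster thought that the trifluoromethoxy group would withdraw electrons by induction. It reasoned that this should ease the negative character growing on the oxygen end, and that the barrier would come down slightly. The forecaster guessed a single value for the barrier on those grounds. The forecaster expected O3-C8 to be stretched at the saddle point and C6-C9 to be still fairly long. It guessed one length for each. The forecaster reasoned that the saddle point would lie about midway for bond breaking and a little before midway for bond formation. The forecaster concluded that the transition state would be central.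

I turn to the calculation now. What follows is electronic energy at M06-2X/def2-TZVP on geometries from B3LYP-D3(BJ)/def2-SVP in the gas phase wherever nothing else is named, with each barrier counted from the reactant at its lowest located minimum. Where does the product stand against the reactant? The calculation gives a 9.9 kcal/mol reaction energy in electronic energy between the separate, relaxed molecules of the two sides at M06-2X/def2-TZVP//B3LYP-D3(BJ)/def2-SVP in the gas phase. How high is the saddle point? The climb comes to a 40.3 kcal/mol barrier in electronic energy above the reactant at its lowest located minimum at M06-2X/def2-TZVP//B3LYP-D3(BJ)/def2-SVP in the gas phase. The blind forecast of 32.5 kcal/mol for the barrier in electronic energy above the reactant at its lowest located minimum at M06-2X/def2-TZVP//B3LYP-D3(BJ)/def2-SVP in the gas phase lies 7.8 kcal/mol under the calculated value.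

What kind of path is it? The path has a single stage.

I take the two main bonds one at a time. I begin with the new bond. The path ends with C6-C9 at 1.56 Å at the product end of the path. The transition state carries C6-C9 at 2.21 Å at the transition state. The forecast of 2.25 Å for C6-C9 is 0.04 Å longer than the calculated value and counts as a hit.

Next comes the bond that breaks. The path opens with O3-C8 at 1.42 Å at the reactant end of the path. At the transition state I find O3-C8 at 2.12 Å at the transition state. The forecast of 2.05 Å for O3-C8 is 0.07 Å shorter than the calculated value and counts as a hit.

Lengths are one measure. I want a second one, bond by bond. Charges are IAO charges and bond orders are Wiberg bond orders in the IAO basis, at B3LYP-D3(BJ)/def2-SVP. The allyl chain shows C8-C2 with a bond order of 1.51 at the transition state and C2-C9 with a bond order of 1.43. The link from oxygen to the ring shows C5-O3 with a bond order of 1.44. The carbon ring shows C6-C5 with a bond order of 1.18, C6-C1 with a bond order of 1.26 and C7-C4 with a bond order of 1.24. Its remaining changing bond stands with C1-C7 with a bond order of 1.59.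

The two bonds at the heart of the step are still open. The new one has C6-C9 with a bond order of 0.36, and the old one has O3-C8 with a bond order of 0.30. C6-C9 has made 39% of its change in bond order. O3-C8 has made 69% of its change in bond order. At the transition state, C6-C9 is less advanced than O3-C8. One figure remains for the pair. The two forming and breaking bonds have made 54% of their change in bond order on average at the transition state. Where on the path does the transition state stand? The blind forecast that the transition state would be central holds: the transition state is central.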